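Let us start with the drawing on the board: `CC[C:2](C(=[OH+])[C:9]1=[CH:7][O:1]CCC1)=[CH2:6]>>CC[C+:2]1C(O)=[C:9]2CCC[O:1][C@@H:7]2[CH2:6]1`. One bond has to be made, C6-C7, and as drawn no bond has to break. Two drawn carbon-carbon double bonds of the reactant are involved as well, along with its protonated carbonyl group. C6 is the methylene end of the double bond to C2, and C6-C2 drops to a single bond. C7 carries one hydrogen and stands double to C9, and C9-C7 drops to a single bond.

Now we read the rest of the skeleton. C2 also carries the ethyl group. Between C2 and C9 stands one unlabelled carbon, the carbon of the protonated carbonyl group, and on the left the formal positive charge stands on its oxygen. On the right that carbon bears a hydroxyl group and stands double to C9, and the formal positive charge has moved to C2. The ring on the left runs from C9 to C7, on to O1, and through three methylene groups back to C9. The reactant has one ring, a six-membered ring with an oxygen in it. The product keeps that ring and has a new five-membered ring fused to it.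

As drawn, from left to right, this step is a Nazarov cyclisation.

We need two conventions on the board. The level is B3LYP-D3(BJ)/def2-SVP in the gas phase, the energies are given in electronic energy and a barrier is counted from the minimum at the reactant end of the path, unless something else is named. Charges are IAO charges and bond orders are Wiberg bond orders in the IAO basis.

We keep our eyes on C6 and C7, the two ends of the new bond. Once 51% of the stretch of the path in which the bonds change lies behind, the electronic energy at B3LYP-D3(BJ)/def2-SVP in the gas phase has come to 18.3 kcal/mol above the minimum at the reactant end of the path; C6-C7 measures 2.14 Å (bond order 0.33).

Where does the transition state lie? 61% of the stretch of the path in which the bonds change lies before the transition state.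

At which place on the path is C6-C7 half changed? C6-C7 is half changed at 61% of that stretch.

How far has the forming bond come at the saddle point, judged by its bond order? Early or late is judged here by the bond order: the forming bond has come 50% of its way at the transition state (early under 40%, late over 60%), which makes it central; the place on the way, in per cent of the stretch, is a second measure.

How high is that saddle point? The calculation gives a barrier that comes to 19.7 kcal/mol above the minimum at the reactant end of the path, in electronic energy at B3LYP-D3(BJ)/def2-SVP in the gas phase. Alongside it stands a barrier that comes to 18.7 kcal/mol above the minimum at the reactant end of the path, in electronic energy at ωB97M-V/def2-TZVP//B3LYP-D3(BJ)/def2-SVP in the gas phase.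

The path runs in one stage.

Now we turn to C6 and C7 again, on the other side of the saddle point. Once 74% of the stretch of the path in which the bonds change lies behind, the electronic energy at B3LYP-D3(BJ)/def2-SVP in the gas phase has come to 17.2 kcal/mol above the minimum at the reactant end of the path; C6-C7 measures 1.78 Å (bond order 0.71). At 74% of that stretch the path is not yet at its end: the energy there lies 7.1 kcal/mol above the minimum at the product end of the path. The step carries a reaction energy that comes to 10.1 kcal/mol between the minima at the two ends of the path, in electronic energy at B3LYP-D3(BJ)/def2-SVP in the gas phase.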